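Two bonds have to break in `C[c:5]1[n:7][n:4][n:2](-c2cccc(-c3ccc(Br)cc3)c2)[n:6]1>>C[C:5]#[N+:6][N-:2]c1cccc(-c2ccc(Br)cc2)c1.[N:7]#[N:4]`: C5-N7 and N2-N4. The step drawn here, read from left to right, is a loss of dinitrogen from a 2,5-disubstituted tetrazole to a nitrile imine. The reactant holds a five-membered ring of one carbon and four nitrogens. Going round it, C5 is bonded to N7, N7 to N4, N4 to N2, N2 to N6, and N6 back to C5. Two of these ring atoms carry substituents. C5 bears a methyl group. N2 bears a biphenyl group: the benzene ring attached to N2 holds a second benzene ring meta to that attachment, and this second ring carries a bromine atom para to the bond between the two benzene rings. N4, N6 and N7 bear no substituent.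

Breaking C5-N7 and N2-N4 cuts the ring at two places and leaves two fragments, one made of N4 and N7, the other of C5, N6 and N2. No pair of atoms that stands apart in the reactant becomes bonded in the products; the new bonding lies in two bonds of the ring itself. N4-N7 is drawn as the triple bond of dinitrogen. C5-N6 is drawn as a triple bond in an open chain, with a formal positive charge on N6 and a formal negative charge on N2. C5 keeps its methyl group and N2 its biphenyl group, and the benzene rings are drawn alike on both sides of the arrow. Each product is neutral overall, as is the reactant.

The geometries come from B3LYP-D3(BJ)/def2-SVP; the barriers, electronic energies in the gas phase, count from the reactant at its lowest located minimum. -3.4 kcal/mol: by so much this step's barrier moves from B3LYP-D3(BJ)/def2-SVP, 39.0 kcal/mol, to B3LYP-D3(BJ)/def2-TZVP, 35.6 kcal/mol. In its class, 125 steps computed alike, the same change comes to -3.5 kcal/mol in the median and to between -3.8 kcal/mol and -3.2 kcal/mol in eight of ten: this step lies inside that span. What to allow for on a next step of this class computed alike: 0.3 kcal/mol around the barrier at B3LYP-D3(BJ)/def2-SVP with the class's median added, as in eight of ten or more of these steps. Tried on this step: 35.5 kcal/mol expected, 35.6 kcal/mol found at B3LYP-D3(BJ)/def2-TZVP: off by 0.1 kcal/mol, inside the allowance.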